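What could the forecaster see, and what was hidden from it? It saw two drawn molecules, `[O:6]=[CH:9][OH:7]` and `N=[C:2](N)[NH2:3]`, the product `[H]/N=[C:2](/N)[O:6][CH:9]([NH2:3])[OH:7]`, and the list of bonds that change. It saw no energy, no distance and no geometry of the saddle point. The names have to be settled at the start: partner A is `[O:6]=[CH:9][OH:7]`, which bears O6, O7 and C9, and partner B is `N=[C:2](N)[NH2:3]`, which bears C2 and N3. As drawn, N3-C9 forms, C2-O6 forms and C2-N3 breaks, and four of the labelled atoms, C2, N3, C9 and O6, make up a ring at the transition state, with O7 outside it.

How did the reasoning go from there? The forecaster pictured a cramped four-membered ring in which the orbitals would overlap poorly. It reasoned, mistakenly, that nothing in the pair of molecules could carry a proton around to relieve the charge building up; in fact partner A has an acidic OH and partner B a basic imine nitrogen. The forecaster argued that C2 would give up the delocalization of its three nitrogen neighbours once N3 leaves, and that C9 would have to turn from a planar carbon into a tetrahedral one. The forecaster thought that the remaining amino and imino groups would steady C2 and that the lone pair on N3 should attack C9 readily enough, but it expected the costs to prevail in the barrier. The forecaster judged that the product would be poorer in energy than the starting pair, so it expected a late transition state. From that lateness it inferred that C2-N3 should be well stretched and that N3-C9 should already be fairly short.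

What has to be known to test this? The geometry of the saddle point is the place to start, beginning with the new bond from nitrogen to the formyl carbon. The optimised structure has an N3-C9 distance of 1.51 Å at the transition state, set against an N3-C9 distance of 1.42 Å at the product end of the path. The blind forecast of 1.72 Å for N3-C9 at the transition state came out 0.21 Å too long. Next the bond that is given up. It starts from a C2-N3 distance of 1.38 Å at the reactant end of the path and the saddle point shows a C2-N3 distance of 1.80 Å at the transition state. On this distance, the forecast of 1.98 Å for C2-N3 came out 0.18 Å too long.

Distances alone do not say where on the path the saddle point lies, and a measure is needed: bond orders are Wiberg bond orders in the IAO basis and charges are IAO charges, at B3LYP-D3(BJ)/def2-SVP. By that measure N3-C9 has made 81% of its change in bond order at the transition state, while C2-N3 has made 54% of its change in bond order. For the remaining new bond, C2-O6 has made 40% of its change in bond order. Over the whole set, the three forming and breaking bonds have made 58% of their change in bond order on average. As to the position, the blind forecast that the transition state would be late does not hold: the transition state is central.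

How high is the climb, and counted from where? The convention comes before any value: what follows is electronic energy at ωB97M-V/def2-TZVP on geometries from B3LYP-D3(BJ)/def2-SVP in the gas phase wherever nothing else is named, with each barrier counted from the separated molecules. On the geometry level itself the calculation finds a barrier in electronic energy above the separated molecules at B3LYP-D3(BJ)/def2-SVP in the gas phase that comes to 47.6 kcal/mol. What is that made of? In the calculation, the 38.7 kcal/mol of electronic energy to distort partner A, the 49.8 kcal/mol of electronic energy to distort partner B and the electronic interaction energy of -40.9 kcal/mol between them add up to the barrier of 47.6 kcal/mol in electronic energy above the separated molecules at B3LYP-D3(BJ)/def2-SVP in the gas phase. The refined single point yields a barrier in electronic energy above the separated molecules at ωB97M-V/def2-TZVP//B3LYP-D3(BJ)/def2-SVP in the gas phase that comes to 50.0 kcal/mol. Against that value, the blind forecast of 48.0 kcal/mol for the barrier in electronic energy above the separated molecules at ωB97M-V/def2-TZVP//B3LYP-D3(BJ)/def2-SVP in the gas phase came out 2.0 kcal/mol too low, which counts as a hit.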